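We start with the groups that sit beside the metal, and we put the whole step on the board: `CCc1sc(-c2cc[nH]n2)c2c1[C:6](=[O:3])CC(C)(C)C2.[IrH+:1]<-1<-2<-3<-45(<-[c]6([c]1(C)[c]4([c-]2([c]36C)C)C)C)<-[NH:5](C)CC[O:7]5>>CCc1sc(-c2cc[nH]n2)c2c1[C@H:6]([OH:3])CC(C)(C)C2.[Ir+:1]<-1<-2<-3<-45([O:7]CC[N:5]5C)<-[c]5([c-]4(C)[c]3([c]2([c]51C)C)C)C`. At the start Ir1 bears pentamethylcyclopentadienyl and an amino alkoxide, and the charges drawn on the metal and on its ring cancel, and the complex is neutral. Energies and geometries were computed with OrbMol v2, which is a neural network potential. Arrows mark ligand atoms that lend electrons to the metal, and neighbouring carbons with arrows are held side-on as one unit. Reading the starting side of the drawing, we find H1 bonded to Ir1 as a hydride, and we find H5 on N5 together with a methyl group. N5 and O7 both sit on Ir1, and a chain of methylene groups links them, which gives a five-membered ring through the metal. Now we turn to the partner. It is a ketone: C6 carries O3, and C6 belongs to a six-membered ring that also holds a carbon with two methyl groups. That ring is fused to a thiophene, and the thiophene carries an ethyl group on one carbon and a pyrazole on another. What happens here is the reduction of a carbonyl group by an iridium hydride and the amine bound beside it. In the drawing C6-H1 and O3-H5 form while Ir1-H1 and N5-H5 break. On the product side we read a secondary alcohol at C6, and N5 now holds its methyl group and the chain to O7. The two molecules make up one complex at the start and at the end.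

The drawing leaves some things open, and we write them up as questions. Which way round do the two partners meet? The aromatic ring on C6 faces the ring ligand of Ir1, and the opposite arrangement was not computed. Do both hydrogens travel in one motion, or does one of them go first? The hydride still bridges metal and carbon at the transition state, nearer to carbon, while the proton is on the move. What happens to the bonds around those hydrogens along the way? Ir1-H1 moves from 1.60 Å in the starting form to 1.90 Å at the top of the barrier, and N5-H5 moves from 1.02 Å in the starting form to 1.19 Å at the top of the barrier. C6-H1 is 1.22 Å at the top of the barrier and 1.10 Å in the final form, and O3-H5 is 0.98 Å in the final form. The saddle-point length of O3-H5 is left out, as the method fixes it less well. The angle N5-H5-O3 is 170° at the top of the barrier. How does the carbonyl group respond? O3-C6 passes from 1.22 Å through 1.34 Å at the top of the barrier to 1.41 Å. And what about the chelate on the metal? Ir1-N5 is 2.16 Å in the starting form, 2.10 Å at the top of the barrier and 1.97 Å in the final form, and Ir1-O7 runs from 2.06 Å in the starting form to 2.01 Å at the top of the barrier and to 1.97 Å in the final form.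

What does all this cost? OrbMol v2 was fitted to ωB97M-V/def2-TZVPD, and a small network taught at that level on like steps corrected the electronic energies. The electronic energies hold no zero-point energy, and a hydrogen moves in this step. The measure is gas-phase electronic energy, from the starting form. On that scale we read a barrier of 23.0 kcal/mol. A single conformer and arrangement of the partners was followed, and a lower one is not ruled out. The step ends 8.3 kcal/mol above its start, and we also write down a return barrier of 14.7 kcal/mol.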